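Which groups sit on the reacting atoms, and what joins them? The step as drawn is `C[C:6](=O)[O:4]/[CH:7]=[N:3]/c1ccc(Cl)cc1>>C[C:6](=O)[N:3](c1ccc(Cl)cc1)[CH:7]=[O:4]`.

The step drawn here, read from left to right, is a Mumm rearrangement.

What does the reactant hold at each reacting atom? In `C[C:6](=O)[O:4]/[CH:7]=[N:3]/c1ccc(Cl)cc1`, C6 is the carbonyl carbon of an acetyl group. It bears a methyl group and a doubly bonded oxygen, and its third bond runs to O4. O4 links C6 to C7, so the acetyl group stands on oxygen. C7 carries one hydrogen and a double bond to N3. N3 has two neighbours: C7 and a ring carbon of a para-chlorophenyl group.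

How are the two atoms that must join connected in the reactant? The chain runs N3, C7, O4, C6. Two atoms, C7 and O4, stand between N3 and C6, and no bond links N3 to C6 directly.

Which bonds change? N3-C6 forms, and O4-C6 breaks. C7-O4 rises to a double bond, and C7-N3 drops to a single bond.

Which parts of the molecule stay as drawn? C7 keeps its hydrogen. The methyl group, the oxygen doubly bonded to C6 and the para-chlorophenyl group keep their places, and none of their bonds changes.

What is new in the product? In `C[C:6](=O)[N:3]([CH:7]=[O:4])c1ccc(Cl)cc1`, N3 carries three carbon groups: the acetyl group, the para-chlorophenyl group and a formyl group made of C7 and O4.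

On geometries from B3LYP-D3(BJ)/def2-SVP throughout: electronic energies in the gas phase, with barriers from the reactant at its lowest located minimum.

-1.9 kcal/mol: by so much this step's barrier moves from B3LYP/def2-SVP, 24.5 kcal/mol, to B3LYP-D3(BJ)/def2-SVP, 22.6 kcal/mol.

Over 110 steps of the class, computed alike, that change has a median of -1.0 kcal/mol; its middle eight tenths run from -2.0 kcal/mol to +0.3 kcal/mol: this step lies inside that span.

A next step of this class computed alike: its barrier at B3LYP/def2-SVP plus the class's median, give or take 1.3 kcal/mol, is what to expect at B3LYP-D3(BJ)/def2-SVP: it held in eight of ten or more of these steps.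

On this step itself 24.5 kcal/mol with the median added gives 23.5 kcal/mol, 0.9 kcal/mol from the 22.6 kcal/mol at B3LYP-D3(BJ)/def2-SVP: within that allowance; taken as it is, the barrier at B3LYP/def2-SVP misses that at B3LYP-D3(BJ)/def2-SVP by 1.9 kcal/mol; this step is itself among the 110 steps counted.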